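`CC(=O)c1ccc([C@H:1]2[CH:2]=[CH:5][CH:8]=[CH:3]2)cc1`

On C1 of the five-membered ring sit two groups: the hydrogen H1 and a benzene ring that carries an acetyl group at the position opposite C1. The step as drawn is `CC(=O)c1ccc([C@H:1]2[CH:2]=[CH:5][CH:8]=[CH:3]2)cc1>>CC(=O)c1ccc([C:1]2=[CH:2][CH:5]=[CH:8][CH2:3]2)cc1`. C1 is the one saturated ring carbon in the reactant `CC(=O)c1ccc([CH:1]2[CH:2]=[CH:5][CH:8]=[CH:3]2)cc1`: its four bonds go to H1, to the benzene ring and to the ring neighbours C2 and C3. The other four ring carbons, C2, C5, C8 and C3, each bear one hydrogen and make up a diene, with double bonds between C2 and C5 and between C8 and C3, and a single bond between C5 and C8. C1 thus stands between the two ends of that diene. C2 and C3 are equivalent as drawn, and the labels of the product name C3 as the atom that receives the hydrogen. In the product `CC(=O)c1ccc([C:1]2=[CH:2][CH:5]=[CH:8][CH2:3]2)cc1`, C3 is the saturated ring carbon, a methylene unit that holds the former H1 and its original hydrogen, while C1 carries the benzene ring and no hydrogen. The change can be read atom by atom. H1-C1 breaks and H1-C3 forms, and H1 passes between two directly bonded ring carbons. The four carbon-carbon changes run round the ring: C1-C2 rises to a double bond, C2-C5 drops to a single bond, C5-C8 rises to a double bond, and C8-C3 drops to a single bond. No carbon-carbon bond forms or breaks, the five-membered ring stays intact as drawn, and the bonds of the acetyl group stay outside the list of changes. The benzene ring, separated from the diene by saturated C1 in the reactant, is bonded directly to the C1-C2 double bond in the product. Both sides have two ring double bonds and one saturated ring carbon, and the step is an isomerisation. What remains is the height of the saddle point between these two structures. Energies are electronic, at B3LYP-D3(BJ)/def2-SVP; the barrier is counted from the minimum at the reactant end of the path; each number in a solvent rests on single points at the gas-phase geometries and is set against the gas phase; 0.5 kcal/mol or less counts as about the same. The calculation finds a barrier of 22.8 kcal/mol in the gas phase. In acetonitrile the conductor-like model lowers the barrier by 1.0 kcal/mol and SMD lowers it by 1.7 kcal/mol. In toluene the conductor-like model lowers the barrier by 0.5 kcal/mol and SMD lowers it by 0.8 kcal/mol: the first counts as about the same as in the gas phase. In the conductor-like model the barrier comes out about the same in acetonitrile and in toluene: 0.5 kcal/mol apart. The charges are IAO charges. The named atoms are the five ring carbons C1, C2, C5, C8 and C3 and the hydrogen H1: H1-C1 breaks and H1-C3 forms, C1-C2 and C5-C8 rise to double bonds, and C2-C5 and C8-C3 drop to single bonds. Signs aside, the named atoms bear 0.18 e more charge at the transition state than at the reactant end of the path. Take 100 steps computed alike whose named atoms bear over 0.10 e more charge, signs aside, at the transition state: acetonitrile in the conductor-like model lowers the barrier in 73 of them, leaves it about the same in 20 and raises it in 7; this step is among the 73 with the lower barrier; in SMD acetonitrile lowers this step's barrier.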